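`CC(=O)N[c:9]1o[cH:3][cH:6][cH:1]1.FC(F)C[CH:8]=[O:4]`

This case is best approached through the groups that stand on the reacting atoms, as the structures show them. All four members use the same furan, `CC(=O)N[c:9]1o[cH:3][cH:6][cH:1]1`. C9 bears the nitrogen of the acetamide group, C3 on the other side of the ring oxygen bears a hydrogen, and C1 and C6 lie between these two carbons. Each aldehyde has O4 as its oxygen and C8 as its carbon, and C8 carries a hydrogen and a methylene group. In `FC(F)C[CH:8]=[O:4]` that methylene group bears the difluoromethyl group.

For this member the whole change is drawn as `CC(=O)N[c:9]1o[cH:3][cH:6][cH:1]1.FC(F)C[CH:8]=[O:4]>>CC(=O)N[C@@:9]12O[C@@H:3]([CH:6]=[CH:1]1)[C@H:8](CC(F)F)[O:4]2`. Two bonds form, C3-C8 and C9-O4. C6-C1 rises to a double bond, C8-O4 drops to a single bond, and C3-C6 and C1-C9 drop to single bonds. The product, `CC(=O)N[C@:9]12[CH:1]=[CH:6][C@H:3](O1)[C@H:8](CC(F)F)[O:4]2`, has C9 bonded to the nitrogen and to two oxygens, the ring oxygen and O4. In every member the reacting atoms C3, C6, C1, C9, O4 and C8 form a ring of six atoms at the transition state.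

What varies sits two bonds away from C8, beyond the methylene group, and the furan with its acetamide group stays untouched throughout. The drawn structures allow a simple grouping by the atom bonded to that methylene group. In the methoxycarbonyloxy member, `COC(=O)OCC=O`, this atom is an oxygen, which in turn carries a carbonyl carbon with its methoxy group. In the other three it is a carbon: the carbon with two fluorines in the difluoromethyl member, and a ring carbon of a second furan in the 3-furyl member, `O=CCc1ccoc1`, and the 2-furyl member, `O=CCc1ccco1`. These two furyl members differ in one respect alone. In the 2-furyl member the attached ring carbon is bonded to the oxygen of that second furan, and in the 3-furyl member it stands one atom removed from that oxygen.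

Several questions are open at this point. How high is the barrier for each member? Which other quantity changes from member to member along with it? And how far has each new bond come at the transition state?

For the energies that now enter, unless the sentence names something else, read every energy as electronic energy at ωB97M-V/def2-TZVP on geometries from B3LYP-D3(BJ)/def2-SVP in the gas phase and every barrier as measured from the separated molecules. Consider the two members without a second furan ring: the barrier in electronic energy above the separated molecules at ωB97M-V/def2-TZVP//B3LYP-D3(BJ)/def2-SVP in the gas phase for the methoxycarbonyloxy member, 14.6 kcal/mol, is lower than that for the difluoromethyl member, 16.2 kcal/mol. Among the furyl members, the barrier in electronic energy above the separated molecules at ωB97M-V/def2-TZVP//B3LYP-D3(BJ)/def2-SVP in the gas phase for the 3-furyl member, 17.4 kcal/mol, and that for the 2-furyl member, 16.5 kcal/mol, are about the same. The four barriers cover a range of 2.8 kcal/mol between the lowest and the highest value of the barrier in electronic energy above the separated molecules at ωB97M-V/def2-TZVP//B3LYP-D3(BJ)/def2-SVP in the gas phase in the series. Beside it stands a range of 6.1 kcal/mol between the lowest and the highest value of the barrier in electronic energy above the separated molecules at B3LYP-D3(BJ)/def2-SVP in the gas phase in the series.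

Next comes the energy of each overall reaction. The calculation has a reaction energy for the difluoromethyl member of -4.5 kcal/mol in electronic energy between the separate, relaxed molecules of the two sides at ωB97M-V/def2-TZVP//B3LYP-D3(BJ)/def2-SVP in the gas phase, with a reaction energy for the methoxycarbonyloxy member of -5.3 kcal/mol in electronic energy between the separate, relaxed molecules of the two sides at ωB97M-V/def2-TZVP//B3LYP-D3(BJ)/def2-SVP in the gas phase beside it. The furyl members stand at a reaction energy for the 3-furyl member of -3.5 kcal/mol in electronic energy between the separate, relaxed molecules of the two sides at ωB97M-V/def2-TZVP//B3LYP-D3(BJ)/def2-SVP in the gas phase and a reaction energy for the 2-furyl member of -4.3 kcal/mol in electronic energy between the separate, relaxed molecules of the two sides at ωB97M-V/def2-TZVP//B3LYP-D3(BJ)/def2-SVP in the gas phase.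

The transition states are the next subject, and for them the bond orders are of Wiberg's kind, in the IAO basis and the charges are IAO charges, at B3LYP-D3(BJ)/def2-SVP. The transition state is central in all four members. Which of the two new bonds has come further in each member? At the transition state of the difluoromethyl member, C3-C8 is further along than C9-O4, and at the transition state of the methoxycarbonyloxy member, C3-C8 is further along than C9-O4. Among the furyl members, C3-C8 is further along than C9-O4 at the transition state of the 3-furyl member, and C3-C8 is further along than C9-O4 at the transition state of the 2-furyl member.

How long is the carbon-carbon contact at these points? In rising order of the length of C3-C8 at the transition state: the methoxycarbonyloxy member, 1.75 Å, and the 3-furyl member, 1.76 Å, about the same; the 2-furyl member, 1.80 Å, and the difluoromethyl member, 1.81 Å, about the same. Does this distance go along with the barrier?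

Among the four members, in two of the three pairs that differ in both, the lower barrier in electronic energy above the separated molecules at ωB97M-V/def2-TZVP//B3LYP-D3(BJ)/def2-SVP in the gas phase goes with the shorter C3-C8 distance at the transition state, in the other one with the longer: the two do not go one way together; in one further pair the barrier differs though that distance does not.

Now the other new bond, C9-O4. The optimised structures have C9-O4 at 2.12 Å at the transition state of the 2-furyl member and C9-O4 at 2.13 Å at the transition state of the 3-furyl member. The calculation also finds C9-O4 at 2.16 Å at the transition state of the difluoromethyl member and C9-O4 at 2.24 Å at the transition state of the methoxycarbonyloxy member.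

What of the charges on the two atoms of the aldehyde group, the atoms nearest to the varied group? In rising order of the charge on O4 at the transition state: the methoxycarbonyloxy member, -0.60 e; the 3-furyl member, -0.57 e, and the difluoromethyl member, -0.57 e, and the 2-furyl member, -0.55 e, about the same. At C8, the carbon that carries the methylene group, the calculation finds C8 with a charge of 0.12 e at the transition state of the methoxycarbonyloxy member and C8 with a charge of 0.14 e at the transition state of the difluoromethyl member. The furyl members have C8 with a charge of 0.14 e at the transition state of the 3-furyl member and C8 with a charge of 0.15 e at the transition state of the 2-furyl member.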